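On seeing `c1ccc([N-:3][N+:7]#[CH:1])cc1.COB(OC)[C:4]#[CH:6]>>COB(OC)[c:4]1[cH:1][n:7][n:3](-c2ccccc2)[cH:6]1`, the forecaster thought of a three-atom dipole adding across a triple bond in a single motion. As drawn, from left to right, this step is a 1,3-dipolar cycloaddition of a nitrile imine to an alkyne. Partner A is `[CH:1]#[N+:7][N-:3]c1ccccc1`, which bears C1, N3 and N7, and partner B is `[CH:6]#[C:4]B(OC)OC`, which bears C4 and C6. In partner A, N3 carries the phenyl ring and a formal negative charge, N7 carries a formal positive charge, and C1 sits at the end of a triple bond to N7 with its one hydrogen. In partner B, C4 bears the boron atom with its two methoxy groups, and C6 is the terminal alkyne carbon with its hydrogen. Two bonds form: C1-C4 and N3-C6. The drawn product is `COB(OC)[c:4]1[cH:1][n:7][n:3](-c2ccccc2)[cH:6]1`, whose ring of five atoms runs C4, C1, N7, N3, C6. The phenyl ring stays on N3, the boron group stays on C4, and the formal charges on N3 and N7 are gone.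

The forecaster judged that the phenyl ring would spread the dipole and temper its reactivity a little. It pictured a high-lying dipole whose filled orbital would reach into the empty orbital of the alkyne. The forecaster reasoned that the vacant p orbital on boron should lower that empty orbital. It also reasoned, mistakenly, that boron should make C4 the more electrophilic alkyne carbon; as a pi acceptor, boron makes the far carbon, C6, the more electrophilic one. C1 was thought to be the nucleophilic end of the dipole. The forecaster concluded that C1-C4 would be noticeably shorter than N3-C6 at the transition state. The forecaster expected the boron group to bring the barrier beneath that of a plain alkyne. It reasoned that the step should be strongly downhill since two pi bonds would be traded for two sigma bonds. The forecaster inferred that the transition state should be early, with both forming bonds still long.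

The path from the separated partners passes a saddle point with a single imaginary frequency of 360i cm-1. The path runs in one stage. The carbon-carbon contact of the optimised structure comes out with C1-C4 at 2.37 Å at the transition state. The forecast of 2.20 Å for C1-C4 was 0.17 Å too short. The second forming bond has N3-C6 at 2.28 Å. The forecast of 2.50 Å for N3-C6 was 0.22 Å too long. The closed ring has C1-C4 at 1.43 Å at the product end of the path and N3-C6 at 1.36 Å.

How far have the two new bonds come at the saddle point? Bond orders are Wiberg bond orders in the IAO basis and charges are IAO charges, at B3LYP-D3(BJ)/def2-SVP. The bond order of C1-C4 at the transition state, 0.21, and that of N3-C6, 0.23, are about the same. Measured against the closed ring, C1-C4 has covered 17% of the way to its product bond order at the transition state, and N3-C6 has covered 18% of the way to its product bond order. At the transition state, N3-C6 and C1-C4 are about equally far along. On average the two forming bonds stand at 17% of their change in bond order at the transition state. The blind forecast that the transition state would be early holds: the saddle point is early. Inside the partners the calculation has an N7-N3 bond order of 1.41 at the transition state, a C1-N7 bond order of 2.13 and a C4-C6 bond order of 2.59. Electron density passes between the molecules as well: partner A has given up 0.06 e of charge at the transition state, and partner B has taken up 0.06 e of charge at the transition state. At the carbon end of partner A, the atoms show a charge of -0.21 e on C1 at the reactant end of the path and a charge of -0.11 e on C1 at the transition state.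

The energies come next, and unless something else is named, an energy here is an electronic energy at ωB97M-V/def2-TZVP on geometries from B3LYP-D3(BJ)/def2-SVP in the gas phase and a barrier is counted from the separated molecules. For the whole step the calculation gives a -107.7 kcal/mol reaction energy in electronic energy between the separate, relaxed molecules of the two sides at ωB97M-V/def2-TZVP//B3LYP-D3(BJ)/def2-SVP in the gas phase. Two kinds of term make up the height of the pass: the energy spent on reshaping each partner and the energy of contact between the reshaped partners. The 11.6 kcal/mol of electronic energy to distort partner A, the 3.2 kcal/mol of electronic energy to distort partner B and the electronic interaction energy of -11.6 kcal/mol between them add up to the barrier of 3.2 kcal/mol in electronic energy above the separated molecules at B3LYP-D3(BJ)/def2-SVP in the gas phase. The final figure for the height of the pass is a 6.4 kcal/mol barrier in electronic energy above the separated molecules at ωB97M-V/def2-TZVP//B3LYP-D3(BJ)/def2-SVP in the gas phase. The blind forecast of 9.5 kcal/mol for the barrier in electronic energy above the separated molecules at ωB97M-V/def2-TZVP//B3LYP-D3(BJ)/def2-SVP in the gas phase was 3.1 kcal/mol too high.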